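`C[C@H:3]([CH2:4]C#N)[O:1][CH:2]=[O:9]`

Question: how high is the barrier of this step, and how does the number depend on where the count starts and on the level of theory? C3 carries a methyl group and the formate oxygen O1, and its neighbour C4 carries the cyano group and the hydrogen H4. The reaction as drawn is `C[C@H:3]([CH2:4]C#N)[O:1][CH:2]=[O:9]>>C/[CH:3]=[CH:4]\C#N.[O:1]=[CH:2][OH:9]`. As drawn, from left to right, this step is an ester pyrolysis (syn elimination of an acid from a carboxylic or carbonic ester). The carbonyl oxygen O9 takes H4 from C4: H4-O9 forms, while H4-C4 and C3-O1 break. The reacting atoms form a ring of six atoms at the transition state. C4-C3 rises to a double bond, O1-C2 rises to a double bond and C2-O9 drops to a single bond.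

The forecaster reasoned that the cyano group would make H4 more acidic and would stabilise negative charge developing on C4. It reasoned that the methyl group would help stabilise partial positive charge on C3. From the structures one would then expect a barrier below that of a plain secondary alkyl formate. The forecaster reasoned that the step would be endothermic in electronic energy. It argued that a strong carbon-oxygen sigma bond and a carbon-hydrogen bond would be traded for a carbon-carbon pi bond and an oxygen-hydrogen bond. Conjugation of the alkene with the cyano group should offset part of that cost. The cis geometry should cost little.

Unless something else is named, an energy here is an electronic energy at ωB97M-V/def2-TZVP on geometries from B3LYP-D3(BJ)/def2-SVP in the gas phase, and a barrier is counted from the reactant at its lowest located minimum. The calculation gives a 46.2 kcal/mol barrier in electronic energy above the reactant at its lowest located minimum at ωB97M-V/def2-TZVP//B3LYP-D3(BJ)/def2-SVP in the gas phase. The blind forecast of 38.0 kcal/mol for the barrier in electronic energy above the reactant at its lowest located minimum at ωB97M-V/def2-TZVP//B3LYP-D3(BJ)/def2-SVP in the gas phase came out 8.2 kcal/mol too low.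

The minimum at the reactant end of the path is a starting point of its own, and the count from there yields a 46.2 kcal/mol barrier in electronic energy above the minimum at the reactant end of the path at ωB97M-V/def2-TZVP//B3LYP-D3(BJ)/def2-SVP in the gas phase.

The level of theory is the next thing to vary. Keeping the structures of the saddle point and of the minima on both sides as B3LYP-D3(BJ)/def2-SVP gave them, the barrier in electronic energy above the reactant at its lowest located minimum in the gas phase is 41.3 kcal/mol at B3LYP-D3(BJ)/def2-SVP, 50.8 kcal/mol at M06-2X/6-31G(d), 48.0 kcal/mol at M06-2X/def2-TZVP, 45.9 kcal/mol at ωB97X-D/6-311+G(d,p) and 46.2 kcal/mol at ωB97M-V/def2-TZVP. In the first comparison, set against B3LYP-D3(BJ)/def2-SVP, M06-2X/6-31G(d)//B3LYP-D3(BJ)/def2-SVP raises the barrier, counted from the reactant at its lowest located minimum, by 9.5 kcal/mol, both in electronic energy in the gas phase. In the second, set against B3LYP-D3(BJ)/def2-SVP, M06-2X/def2-TZVP//B3LYP-D3(BJ)/def2-SVP raises the barrier, counted from the reactant at its lowest located minimum, by 6.7 kcal/mol, both in electronic energy in the gas phase. In the third, set against B3LYP-D3(BJ)/def2-SVP, ωB97X-D/6-311+G(d,p)//B3LYP-D3(BJ)/def2-SVP raises the barrier, counted from the reactant at its lowest located minimum, by 4.6 kcal/mol, both in electronic energy in the gas phase.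

The step ends in `C/C=C\C#N` and `O=CO`. It has a 16.8 kcal/mol reaction energy in electronic energy between the separate, relaxed molecules of the two sides at ωB97M-V/def2-TZVP//B3LYP-D3(BJ)/def2-SVP in the gas phase. The blind forecast of 10.0 kcal/mol for the reaction energy in electronic energy between the separate, relaxed molecules of the two sides at ωB97M-V/def2-TZVP//B3LYP-D3(BJ)/def2-SVP in the gas phase came out 6.8 kcal/mol too low. Its path has a 12.6 kcal/mol reaction energy in electronic energy between the minima at the two ends of the path at ωB97M-V/def2-TZVP//B3LYP-D3(BJ)/def2-SVP in the gas phase. The same path has an 11.0 kcal/mol reaction energy in electronic energy between the minima at the two ends of the path at B3LYP-D3(BJ)/def2-SVP in the gas phase.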